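A: Start with the drawing, `Oc1[cH:2][cH:1][n:7][nH:8]1`. It is a five-membered ring with two adjacent nitrogens, N7 and N8. N8 carries a hydrogen. The carbon next to N8 carries a hydroxyl group, and C2 is that carbon's other neighbour. C2 holds H2, and C1 sits between C2 and N7.

B: And the product?

A: It is drawn as `OC1=[C+:2][CH2:1][N-:7][NH:8]1`. C1-H2 forms and C2-H2 breaks, so H2 moves from one ring carbon to the one beside it. C1 ends as a methylene carbon, C2 is drawn with a formal positive charge and N7 with a formal negative one. The three reacting atoms C1, C2 and H2 form a three-membered ring at the transition state.

B: What would one expect from the structures alone?

A: The forecaster reasoned that H2 would have to bridge both carbons at once. It reasoned that this bridging arrangement would be poorly stabilized, and that the ring would also have to give up its cyclic conjugation and build up separated charges. The forecaster expected the hydroxyl group to offset the emerging cationic centre only in part. A very costly climb was therefore expected.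

B: And the position of the saddle point?

A: The forecaster thought the product should lie high above the reactant, so the hydrogen should be largely transferred at the top. The forecaster argued that the two bonds to H2 would be coupled through the one bridging geometry, so that they should change together. It expected no intermediate and no plateau on the way.

B: Then walk the path. Conventions, please.

A: For what comes next, energies are given in electronic energy at B3LYP-D3(BJ)/def2-SVP in the gas phase, unless something else is named, and a barrier is counted from the minimum at the reactant end of the path. Also, the charges are IAO charges and the bond orders are of Wiberg's kind, in the IAO basis.

B: Where does H2 stand near the reactant end?

A: Look at its two distances to the carbons: 21% into the stretch of the path in which the bonds change, the electronic energy at B3LYP-D3(BJ)/def2-SVP in the gas phase stands at 60.6 kcal/mol above the minimum at the reactant end of the path; C1-H2 is 1.55 Å long (bond order 0.13), C2-H2 is 1.17 Å long (0.77).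

B: Now I want the same two distances close to the top.

A: There, 74% into that stretch the energy stands at 82.8 kcal/mol; C1-H2 is 1.15 Å long (bond order 0.72), C2-H2 is 1.68 Å long (0.16).

B: Where is the saddle point itself?

A: By the calculation, the transition state lies at 71% of the stretch of the path in which the bonds change. On its position, the blind forecast that the transition state would be late holds: judged by how far the bond changes have come, the transition state is late.

B: How high is the top?

A: The calculation gives an 82.9 kcal/mol barrier in electronic energy above the minimum at the reactant end of the path at B3LYP-D3(BJ)/def2-SVP in the gas phase. With the second functional on the same geometry it gives an 81.8 kcal/mol barrier in electronic energy above the minimum at the reactant end of the path at ωB97M-V/def2-TZVP//B3LYP-D3(BJ)/def2-SVP in the gas phase.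

B: And against the expectation?

A: On the height, the blind forecast of 78.0 kcal/mol for the barrier in electronic energy above the minimum at the reactant end of the path at B3LYP-D3(BJ)/def2-SVP in the gas phase came out 4.9 kcal/mol too low.

B: Is there any resting place on the way?

A: On the course of the path, the blind forecast that the path would run in one stage holds: the path has a single stage.

B: That leaves the sequence of the two bonds to H2.

A: At the saddle point, C2-H2 and C1-H2 are about equally far along at the transition state. On the sequence, the blind forecast that the two bonds would change together along the path is left without a verdict here.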